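Let us start with what the forecaster has on the board and what it lacks. It has the drawn structures, the list of bonds that change, the level and the medium. It has no computed number at all. To fix the names, partner A is `[CH3:5][CH2:8]C(N)(N)O`, which bears H8, C5, H5 and C8, and partner B is `[CH:3]#[CH:6]`, which bears C3 and C6. Reading the drawings, partner A carries an ethyl group on a carbon that bears two amino groups and a hydroxyl group. Partner B is a bare alkyne. Two hydrogens leave neighbouring carbons: C8-H8 breaks and H5-C5 breaks. On the other side C6-H8 forms and C3-H5 forms. Between the donor carbons, C8-C5 rises to a double bond, and the triple bond of partner B becomes a double bond in the drawn product. The reacting atoms close a ring of six atoms at the transition state.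

Now the reasoning from the structures alone. The forecaster pictured a double hydrogen transfer in which all four bonds change in one cyclic event. It reasoned that the carbon-hydrogen bonds of a saturated chain are strong and poorly arranged for such a transfer, so the barrier should be very high. The forecaster judged the overall energy gain to be small. With a small gain and a high barrier, the transition state should lie midway between the two ends. Both breaking bonds were expected to be clearly stretched. The forecaster thought that the substituted carbon next to C8 would loosen C8-H8, so that C8-H8 should be a touch longer than H5-C5 at the saddle point.

We turn to the calculation, and we take geometry before energy. At the saddle point we find C8-H8 at 1.32 Å at the transition state, coming from C8-H8 at 1.10 Å at the reactant end of the path. The blind forecast of 1.41 Å for C8-H8 at the transition state came out 0.09 Å too long, which counts as a hit. The methyl hydrogen is the next one to look at: the optimised structure has H5-C5 at 1.32 Å, against H5-C5 at 1.10 Å at the reactant end of the path. For this second length, the blind forecast of 1.38 Å for H5-C5 at the transition state came out 0.06 Å too long, which counts as a hit. Setting the two side by side, C8-H8 at the transition state, 1.32 Å, and H5-C5, 1.32 Å, are about the same. On the alkyne side, C6-H8 at the transition state, 1.41 Å, and C3-H5, 1.41 Å, are about the same.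

How far has each bond come? One convention is needed here: the bond orders are of Wiberg's kind, in the IAO basis and the charges are IAO charges, at B3LYP-D3(BJ)/def2-SVP. For the breaking pair, the bond order of C8-H8 at the transition state, 0.52, and that of H5-C5, 0.53, are about the same. For the forming pair, the bond order of C6-H8 at the transition state, 0.42, and that of C3-H5, 0.42, are about the same. The carbon skeleton shows a bond order of 1.28 for C8-C5 at the transition state and a bond order of 2.39 for C6-C3. Expressed as progress, on average the four forming and breaking bonds stand at 45% of their change in bond order. Where the saddle point sits along the way is then the question, and the blind forecast that the transition state would be central holds: the saddle point is central. We also note that the path runs in one stage.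

What does it cost to bring the two molecules into that ring? For the energies we write the convention on the board once: the level is M06-2X/def2-TZVP//B3LYP-D3(BJ)/def2-SVP in the gas phase and the energies are given in electronic energy, unless something else is named; a barrier is counted from the complex of the two partners. Splitting the climb into its parts, the 39.8 kcal/mol of electronic energy to distort partner A, the 19.9 kcal/mol of electronic energy to distort partner B and the electronic interaction energy of -21.9 kcal/mol between them add up to the barrier of 37.8 kcal/mol in electronic energy above the separated molecules at B3LYP-D3(BJ)/def2-SVP in the gas phase. Between the two ends of the path, we obtain a reaction energy in electronic energy between the minima at the two ends of the path at M06-2X/def2-TZVP//B3LYP-D3(BJ)/def2-SVP in the gas phase that comes to -10.1 kcal/mol. That leaves the height of the barrier itself, for which the computed value is a 50.9 kcal/mol barrier in electronic energy above the complex of the two partners at M06-2X/def2-TZVP//B3LYP-D3(BJ)/def2-SVP in the gas phase. On the height, the blind forecast of 61.0 kcal/mol for the barrier in electronic energy above the complex of the two partners at M06-2X/def2-TZVP//B3LYP-D3(BJ)/def2-SVP in the gas phase came out 10.1 kcal/mol too high.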